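A: Which bonds have to be made and broken in `C[N-:4][N+:5]#[C:7]C(F)(F)F.CCC[C:3]#[C:1]C>>CCC[c:3]1[n:4](C)[n:5][c:7](C(F)(F)F)[c:1]1C`, and what can be said about its barrier?

B: Two bonds have to be made, C7-C1 and N4-C3, and no bond in the drawing breaks outright. The step drawn here, read from left to right, is a 1,3-dipolar cycloaddition of a nitrile imine to an alkyne. One reactant, `C[N-:4][N+:5]#[C:7]C(F)(F)F`, is a chain of three atoms: N4 bears a methyl group and the formal negative charge, N5 bears the formal positive charge, and C7, triply bonded to N5, bears the trifluoromethyl group. The other, `C[C:1]#[C:3]CCC`, is an alkyne whose triple bond joins C1, which bears a methyl group, to C3, which bears a propyl group. The product, `CCC[c:3]1[c:1](C)[c:7](C(F)(F)F)[n:5][n:4]1C`, has a five-membered ring of N4, N5, C7, C1 and C3, and it carries no formal charge. Drawn with alternating bonds, that ring has C7-N5 and C1-C3 as double bonds, where the reactants have them triple. Every barrier is taken from the separated molecules; one level serves throughout, B3LYP-D3(BJ)/def2-SVP, and the energies are electronic; no structure was relaxed in a solvent model: each such model acts on the gas-phase geometries as they are. In the gas phase this step's barrier is 5.3 kcal/mol; in a conductor-like polarizable continuum model of toluene it is 6.6 kcal/mol, a shift of +1.3 kcal/mol with the change of medium. With 341 steps of this class counted, the same change of medium shifts the barrier by +1.2 kcal/mol in the median, and by +0.8 kcal/mol to +1.7 kcal/mol in eight of ten; this step belongs to those counted and lies within that span. Turning to a further step of this class, add 1.2 kcal/mol to the value in the gas phase, and the result estimates that step's barrier in the conductor-like model of toluene; the margin that goes with the estimate is 0.5 kcal/mol, the farthest that the span runs from its median; that margin is on the change of medium alone. This step's barrier by the rule is 5.3 kcal/mol plus 1.2 kcal/mol, which is 6.5 kcal/mol; in the conductor-like model of toluene the calculation finds 6.6 kcal/mol, and that leaves 0.1 kcal/mol, inside the margin; without the 1.2 kcal/mol of the rule the gap is 1.3 kcal/mol.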